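Notes to self on a pyrone cycloaddition pair. Straight from the drawing: `O=c1o[cH:8][cH:1][cH:6][c:4]1C(F)(F)F.c1ccc([C:2]#[CH:7])nc1>>O=C1O[C@@H:8]2[CH:1]=[CH:6][C@@:4]1(C(F)(F)F)[C:2](c1ccccn1)=[CH:7]2`. The pyrone `O=c1o[cH:8][cH:1][cH:6][c:4]1C(F)(F)F` has a trifluoromethyl group on C4, and the lactone carbonyl carbon is bonded to C4 as well. C8, the other reacting end of the pyrone, carries hydrogen and the ring oxygen. Two bonds form, C4-C2 and C8-C7. The alkyne end C7 carries hydrogen. C2 is a reacting atom itself, and it carries the group that varies: 2-pyridyl in `[CH:7]#[C:2]c1ccccn1`, trifluoromethyl in `[CH:7]#[C:2]C(F)(F)F`. In both products that group stands on C2, bonded to the C4 that holds the pyrone's trifluoromethyl group.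

The forecaster reasoned that the carbonyl and the trifluoromethyl group would pull density out of the diene. It expected such a diene to pair best with an alkyne whose filled orbital would lie high. The forecaster judged that the pyridyl ring would raise that orbital and could conjugate with the developing double bond between C2 and C7. It reasoned that the trifluoromethyl alkyne would give a poor orbital match. The forecaster thought that a second trifluoromethyl group would repel the first along the forming C4-C2 bond, while a pyridyl ring could turn edge-on. The forecaster concluded that both effects would leave the 2-pyridyl member with the lower barrier, and it guessed a size for the gap.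

What follows is electronic energy at ωB97M-V/def2-TZVP on geometries from B3LYP-D3(BJ)/def2-SVP in the gas phase wherever nothing else is named, with each barrier counted from the separated molecules. On direction, the blind forecast that the 2-pyridyl member would have the lower barrier holds: the barrier in electronic energy above the separated molecules at ωB97M-V/def2-TZVP//B3LYP-D3(BJ)/def2-SVP in the gas phase for the trifluoromethyl member, 24.4 kcal/mol, is higher than that for the 2-pyridyl member, 22.7 kcal/mol. The blind forecast of 3.0 kcal/mol for the gap by which the 2-pyridyl member would lie below the other, both barriers taken in electronic energy above the separated molecules at ωB97M-V/def2-TZVP//B3LYP-D3(BJ)/def2-SVP in the gas phase, came out 1.3 kcal/mol too large, which counts as a hit. Member against member in the calculation, the barrier in electronic energy above the separated molecules at ωB97M-V/def2-TZVP//B3LYP-D3(BJ)/def2-SVP in the gas phase of the 2-pyridyl member lies 1.7 kcal/mol below that of the trifluoromethyl member.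

Now the two saddle points. The group sits on C2. The next bond to ask about is C4-C2, the bond at that very atom. In the calculation, C4-C2 at the transition state of the 2-pyridyl member, 2.90 Å, is longer than that bond at the transition state of the trifluoromethyl member, 2.42 Å. Bond orders are Wiberg bond orders in the IAO basis, at B3LYP-D3(BJ)/def2-SVP. On its bond order, the share of its change in bond order that C4-C2 has made at the transition state of the trifluoromethyl member, 28%, is larger than that at the transition state of the 2-pyridyl member, 15%. Then the other new bond, at the alkyne end that holds hydrogen. Here C8-C7 at the transition state of the 2-pyridyl member, 1.86 Å, is shorter than that bond at the transition state of the trifluoromethyl member, 2.11 Å, and the share of its change in bond order that C8-C7 has made at the transition state of the trifluoromethyl member, 38%, is smaller than that at the transition state of the 2-pyridyl member, 54%.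

Each structure also has its own pair of bonds to compare. C8-C7 at the transition state of the 2-pyridyl member, 1.86 Å, is shorter than C4-C2, 2.90 Å, and at the transition state of the 2-pyridyl member, C4-C2 is less advanced than C8-C7. On the other side, C4-C2 at the transition state of the trifluoromethyl member, 2.42 Å, is longer than C8-C7, 2.11 Å. Along the path, the transition state is early in both members.

As for where the step ends, the reaction energy in electronic energy between the separate, relaxed molecules of the two sides at ωB97M-V/def2-TZVP//B3LYP-D3(BJ)/def2-SVP in the gas phase for the 2-pyridyl member, -37.7 kcal/mol, is higher than that for the trifluoromethyl member, -40.9 kcal/mol. For comparison, the calculation adds that the barrier in electronic energy above the separated molecules at B3LYP-D3(BJ)/def2-SVP in the gas phase for the trifluoromethyl member, 19.2 kcal/mol, is higher than that for the 2-pyridyl member, 14.2 kcal/mol.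

Does the C4-C2 distance at the transition state go along with the barrier in this pair?

In this pair the lower barrier in electronic energy above the separated molecules at ωB97M-V/def2-TZVP//B3LYP-D3(BJ)/def2-SVP in the gas phase goes with the longer C4-C2 distance at the transition state.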